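In the reaction `COC[C:1]1=[CH:2][CH2:4][S:5](=O)(=O)[CH2:3][CH:10]=[C:7]1C>>COC/[C:1]([CH:2]=[CH2:4])=[C:7](\C)[CH:10]=[CH2:3].O=[S:5]=O`, the sulfur atom S5 carries two oxygen atoms and is bonded to the methylene carbons C3 and C4. Next to these methylene carbons stand the ring carbons C10 and C2, each bearing one hydrogen, and beyond them the ring carbons C7 and C1, which bear a methyl group and a methoxymethyl group respectively. The step drawn here, read from left to right, is a cheletropic loss of sulfur dioxide from a 2,7-dihydrothiepine 1,1-dioxide to a hexa-1,3,5-triene whose middle double bond is cis along the chain. In the triene that forms, the chain runs cis through the middle double bond, so the two other groups on that bond, one of them a methyl group, stand cis to each other; whether the bond is labelled E or Z depends only on the priority ranks of its groups. The reactant `COC[C:1]1=[CH:2][CH2:4][S:5](=O)(=O)[CH2:3][CH:10]=[C:7]1C`, the sole molecule on the left, is a seven-membered ring of six carbons and one sulfur, with C2-C1 and C7-C10 as its two double bonds and C1-C7 as the single bond between them. Two molecules stand on the right: the open-chain triene `[CH2:3]=[CH:10]/[C:7](C)=[C:1](\[CH:2]=[CH2:4])COC`, whose six chain carbons run in the order C4, C2, C1, C7, C10, C3, and sulfur dioxide `O=[S:5]=O`, which holds S5 and its two oxygen atoms. Two bonds break, C4-S5 and C3-S5. C4-C2, C1-C7 and C10-C3 each rise to a double bond, while C2-C1 and C7-C10 each drop to a single bond. Both levels are run on one set of geometries, from B3LYP-D3(BJ)/def2-SVP; the energies are electronic, in the gas phase; a reaction energy is the difference between the separate, relaxed molecules of the two sides. For this step the calculation gives a reaction energy of 9.6 kcal/mol at B3LYP/def2-SVP and of 18.5 kcal/mol at B3LYP-D3(BJ)/def2-SVP; the shift is +8.9 kcal/mol. Within the class, over 137 counted steps, the shift has a median of +8.9 kcal/mol, eight of ten from +8.4 kcal/mol to +9.9 kcal/mol; among those counted, this step lies inside that span. For a further step of this class, its reaction energy at B3LYP/def2-SVP plus 8.9 kcal/mol stands for the one at B3LYP-D3(BJ)/def2-SVP, give or take 1.0 kcal/mol, that span's farthest reach from its median; that margin is on the change of level alone. On this step 9.6 kcal/mol plus 8.9 kcal/mol gives 18.5 kcal/mol, which is the value computed at B3LYP-D3(BJ)/def2-SVP to the tenth. For steps of this kind the more reliable ωB97M-V/def2-TZVP puts the reaction energy about 7 kcal/mol higher than B3LYP-D3(BJ)/def2-SVP does, which would make it about +26 kcal/mol for this step.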